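`COC(=O)[c:3]1nc[cH:8][n:4][n:9]1.C[C:7]#[CH:1]`

The methyl ester group sits directly on C3, one of the two reacting ring carbons, and N9 is the ring neighbour of C3. The other reacting ring carbon, C8, carries a hydrogen and has N4 beside it. In the smaller molecule, C7 bears the methyl group and C1 bears a hydrogen, with a triple bond between them. The reaction as drawn is `COC(=O)[c:3]1nc[cH:8][n:4][n:9]1.C[C:7]#[CH:1]>>COC(=O)[c:3]1nc[cH:8][c:7](C)[cH:1]1.[N:4]#[N:9]`. Partner A is `COC(=O)[c:3]1nc[cH:8][n:4][n:9]1`, which bears C3, N4, C8 and N9, and partner B is `[CH:1]#[C:7]C`, which bears C1 and C7. As drawn, from left to right, this step is a Diels-Alder reaction of a triazine or pyridazine with an alkyne in which dinitrogen leaves in the same kinetic step. From the saddle point the path followed at this level leads down to the aromatic ring and dinitrogen and passes the bicyclic adduct's geometry without stopping at a minimum.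

Reading the drawing, C3-C1 and C8-C7 form while C3-N9 and N4-C8 break. N9 and N4 leave as dinitrogen. The product ring keeps the ester group on C3, now bonded to C1, and the methyl group on C7, now bonded to C8. Do the two new bonds form in step, with an ester on one reacting carbon and a hydrogen on the other? Do the ring bonds start to go in the same stretch of the path? Which partner gives electrons?

The optimised saddle point has 2.12 Å for C3-C1 and 2.21 Å for C8-C7 and 1.39 Å for C3-N9 and 1.38 Å for N4-C8 at the transition state. The two ring bonds began with C3-N9 measuring 1.34 Å at the reactant end of the path and N4-C8 measuring 1.33 Å. The bond orders are of Wiberg's kind, in the IAO basis and the charges are IAO charges, at B3LYP-D3(BJ)/def2-SVP. How far has each bond come? C3-C1 has covered 26% of the way to its product bond order at the transition state, and C8-C7 has covered 23% of the way to its product bond order. C3-N9 has covered 16% of the way to its product bond order, and N4-C8 has covered 14% of the way to its product bond order. On average the four forming and breaking bonds stand at 20% of their change in bond order, and the transition state is early.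

What about the sequence? Along the path C3-C1 and C8-C7 change together. As for the ring bonds, along the path C3-C1 changes before C3-N9, and along the path C8-C7 changes before N4-C8. The path runs in two stages through a single transition state, with no minimum between them. The motion across the saddle point comes with a single imaginary frequency of 496i cm-1. C3-C1 makes up 48% of the stretching of the four forming and breaking bonds in the imaginary mode, and C8-C7 makes up 48% of the stretching of the four forming and breaking bonds in the imaginary mode.

Now the electrons. Partner B has given up 0.10 e of charge at the transition state, and partner A has taken up 0.10 e of charge at the transition state. Turning to the frontier orbitals, the gap from the HOMO of partner A to the LUMO of partner B at B3LYP-D3(BJ)/def2-SVP, 8.0 eV, is larger than the gap from the HOMO of partner B to the LUMO of partner A at B3LYP-D3(BJ)/def2-SVP, 4.8 eV.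

How high is the climb? Here the level is ωB97M-V/def2-TZVP//B3LYP-D3(BJ)/def2-SVP in the gas phase, energies are told in electronic energy and a barrier is measured from the complex of the two partners, save where something else is named. The calculation gives a barrier of 25.9 kcal/mol at ωB97M-V/def2-TZVP//B3LYP-D3(BJ)/def2-SVP in the gas phase, in electronic energy, above the complex of the two partners. What does it cost to bend each partner into shape, and what comes back once they interact? On the separated molecules, the 25.2 kcal/mol of electronic energy to distort partner A, the 11.5 kcal/mol of electronic energy to distort partner B and the electronic interaction energy of -18.2 kcal/mol between them add up to the barrier of 18.5 kcal/mol in electronic energy above the separated molecules at B3LYP-D3(BJ)/def2-SVP in the gas phase. Where does the step end? The path closes with a reaction energy of -103.5 kcal/mol at ωB97M-V/def2-TZVP//B3LYP-D3(BJ)/def2-SVP in the gas phase, in electronic energy, between the minima at the two ends of the path.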